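How high is the barrier to this turn? I start from the drawing and read it slowly. Here is the molecule: `O=C(OCC)C1=C(NC(=[C:7](C(OCC)=O)C1[c:4]1n2c([n:2][c:9]1-[c:8]1[c:6](c(Cl)c(Cl)c[cH:5]1)[Cl:3])scc2)C)C`. OrbMol v2 (a neural network potential) yielded both geometries and energies. I find a dihydropyridine ring with methyl groups and ethyl ester groups on it. Its saturated ring carbon bonds to C4. C7 is the ester-bearing ring carbon beside that saturated carbon. C4 belongs to an imidazole ring, and this ring shares an edge with a thiazole ring, which holds the sulfur. C9 sits in the imidazole ring between C4 and N2. C9-C8 joins the imidazole ring to a trichlorophenyl ring. That bond is the part I follow. The step is the passage of two joined aromatic rings through one plane. I now look at the neighbours of the axis, one ring at a time. Of the four atoms beside the axis, N2 is bare, C4 bears a branched alkyl carbon, C5 bears a hydrogen and C6 bears a chlorine. Which atoms meet on the way through? Going through the plane brings C4 past C5 and N2 past C6. How far do the rings travel? The twist of one ring against the other goes from about 90° at the start to 2° in the transition state and to about 90° at the end. The torsion C4-C9-C8-C6 is -177° at the transition state. Which contact comes nearest on each edge? On the edge where C4 faces C5, the closest contact at the saddle point is C7···H5 at 2.38 Å. Where N2 passes C6, the nearest approach is N2···Cl3 at 2.85 Å. I keep the two edges apart in my head and turn to the method. The potential aims to copy ωB97M-V with def2-TZVPD. Does the axis stretch during the turn? C9-C8 keeps the value 1.48 Å from start to end. What happens to the angle at C8? At the saddle point the angle C9-C8-C5 comes to 118°; it is 120° at the start and 120° at the end. Now I want the energies, and I fix their terms first. Counting starts at the first minimum, in gas-phase electronic energy, where nothing else is named. I read a barrier of 14.6 kcal/mol in electronic energy and a free energy barrier of 15.8 kcal/mol at 298 K (low modes treated after Grimme). The path was traced from one starting conformer. Are the start and the end level? The end lies at 0.1 kcal/mol in electronic energy against the start, which counts as level. Does free energy alter that picture? In free energy at 298 K, end minus start is 0.3 kcal/mol. One limit on this walk remains for me to note. A second flat form, C4 beside C6, was left out.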